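Start at the reactant end of the path, where every bond is still as drawn, and read the structures the way you read any scheme: what is attached to what, and what has moved by the right-hand side. The reaction as drawn is `COC(=O)c1ccc([C:4](=[O:7])[CH2:2][SiH3:1])cc1>>COC(=O)c1ccc([C:4]([O:7][SiH3:1])=[CH2:2])cc1`. As drawn, from left to right, this step is a 1,3-shift of a silyl group from carbon to oxygen.

On the left stands a ketone on a benzene ring. The ring carries an ester group at the opposite position, and that ester group looks the same on both sides of the arrow. The ketone carbon is C4. It holds O7 by a double bond and C2 by a single bond, and C2 is a methylene carbon that carries Si1. Si1 has three hydrogens of its own, and they stay on it. On the right, Si1 sits on O7, and C2 is a methylene end on C4. So the bookkeeping runs like this. Si1-O7 forms and Si1-C2 breaks. C4-O7 drops to a single bond and C2-C4 rises to a double bond. C4 keeps both of its neighbours and stays on the ring, so the carbon skeleton is the same on both sides.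

For the energies, what follows is electronic energy at B3LYP-D3(BJ)/def2-SVP in the gas phase, with each barrier counted from the minimum at the reactant end of the path, wherever nothing else is named. For the bonds, bond orders are Wiberg bond orders in the IAO basis and charges are IAO charges.

The atoms to keep an eye on are Si1, C2 and O7. Si1 is bonded to C2 on the left and to O7 on the right, and the two distances to read are Si1-O7 and Si1-C2. Read those two bonds at this place on the path: the point at 25% of the stretch of the path in which the bonds change has an electronic energy at B3LYP-D3(BJ)/def2-SVP in the gas phase of 14.5 kcal/mol above the minimum at the reactant end of the path, with 2.27 Å for Si1-O7 (bond order 0.14), 1.96 Å for Si1-C2 (0.82).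

Where does the transition state lie? The transition state is reached at 62% of the stretch of the path in which the bonds change. And how high is it? The climb comes to a 30.5 kcal/mol barrier at B3LYP-D3(BJ)/def2-SVP in the gas phase, in electronic energy, above the minimum at the reactant end of the path. Beside it stands a 26.6 kcal/mol barrier at ωB97M-V/def2-TZVP//B3LYP-D3(BJ)/def2-SVP in the gas phase, in electronic energy, above the minimum at the reactant end of the path. How far has the change in bond order come at that transition state? At the transition state the two forming and breaking bonds stand, on average, at 55% of their change in bond order; under 40% counts as early and over 60% as late, so it is central; the per cent of the stretch measures something else, the place on the way. The path has a single stage.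

The bonds to read again, on the far side of the barrier, are Si1-O7 and Si1-C2: the point at 76% of the stretch of the path in which the bonds change has an electronic energy at B3LYP-D3(BJ)/def2-SVP in the gas phase of 25.8 kcal/mol above the minimum at the reactant end of the path, with 1.83 Å for Si1-O7 (bond order 0.61), 2.40 Å for Si1-C2 (0.19). From the point at 76% of that stretch the energy has 30.9 kcal/mol yet to fall to the minimum at the product end of the path. The calculation puts the step as a whole at a reaction energy of -5.1 kcal/mol at B3LYP-D3(BJ)/def2-SVP in the gas phase, in electronic energy, between the minima at the two ends of the path.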